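`Fc1c(F)c(F)c([C+]([CH:3]=[CH2:9])[CH:5]=[CH2:4])c(F)c1F>>Fc1c(F)c(F)c(C2=[CH:5][CH2:4][CH2:9][CH+:3]2)c(F)c1F`

`c1cc([C+]([CH:3]=[CH2:9])[CH:5]=[CH2:4])co1>>c1cc(C2=[CH:5][CH2:4][CH2:9][CH+:3]2)co1`

Taken from left to right as drawn, each of the two reactions is a 4 pi electrocyclic ring closure of a pentadienyl cation.

Both reactions share one reacting skeleton: a chain of five carbons, running C9, C3, an unlabelled central carbon, C5 and C4. On the left-hand side of each reaction stands this open chain, with the positive charge drawn on the central carbon and a double bond drawn in each arm, between C3 and C9 and between C5 and C4. The right-hand side of each reaction is a single cation built on a five-membered carbon ring. C9-C4 forms, and this new bond joins the two ends of the chain. No bond breaks in either reaction as drawn. C9-C3 drops to a single bond, and C5-C4 drops to a single bond. The right-hand side has a double bond drawn between C5 and the central carbon, and the positive charge is drawn on C3. The one group that is changed is the ring on the central carbon: a benzene ring carrying five fluorine atoms in the pentafluorophenyl member, a furan ring in the 3-furyl member. On the left-hand side this group is bonded to the charged central carbon, next to C3 and C5. On the right-hand side it is bonded to that carbon as a substituent of the five-membered ring, again next to C3 and C5. C9 and C4 each stand two bonds from the central carbon.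

One definition serves both members: right-hand side less left-hand side, taken between the reactant and the product, each at its lowest located minimum; lower means further towards the negative; at 1.0 kcal/mol or less apart, two reaction energies are too close to call; only the level changes; the reaction energies stay electronic and in the gas phase; structures are not part of the comparison: reactants and products are those optimised at B3LYP-D3(BJ)/def2-SVP for both levels.

At B3LYP/def2-SVP, -15.8 kcal/mol is computed as the reaction energy of the pentafluorophenyl member, -8.1 kcal/mol as that of the 3-furyl member; the difference comes to 7.7 kcal/mol, and the lower value belongs to the pentafluorophenyl member.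

The pentafluorophenyl member has a reaction energy of -15.1 kcal/mol at B3LYP-D3(BJ)/def2-SVP, the 3-furyl member one of -7.4 kcal/mol: a difference of 7.7 kcal/mol, and the pentafluorophenyl member lies lower.

On paper, the 3-furyl member's reaction forwards and the pentafluorophenyl member's backwards add up to an exchange, whose energy is the 3-furyl member's reaction energy less the pentafluorophenyl member's.

Putting B3LYP-D3(BJ)/def2-SVP in place of B3LYP/def2-SVP shifts the pentafluorophenyl member's reaction energy by +0.7 kcal/mol and the 3-furyl member's by +0.7 kcal/mol; the difference is +7.7 kcal/mol both times: unchanged to the tenth.

For this class the count runs over 48 pairs, which draw on 35 reactions: the median sizes are 0.7 kcal/mol for the shift of a reaction energy and 0.4 kcal/mol for the change of a difference; in eight pairs out of ten the change stays at 0.8 kcal/mol or less; a lower member can be named at B3LYP/def2-SVP in 46 pairs: at B3LYP-D3(BJ)/def2-SVP the same member is lower in 46, the other in none, and the call is too close in none; this pair was itself counted for the class.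

Looking ahead to the next pair of this class, the difference at B3LYP/def2-SVP is kept as the estimate at B3LYP-D3(BJ)/def2-SVP, with 0.8 kcal/mol either way covering eight cases out of ten; the ranking is kept in 46 of 46 ranked pairs; for a single reaction energy the median shift is 0.7 kcal/mol: above a difference's 0.4 kcal/mol, yet under twice that; whether either level is right in itself, these counts do not say.

In this pair the difference is the same to the tenth at both settings, within the rule's 0.8 kcal/mol; the ranking is the same both times: the pentafluorophenyl member lies lower at B3LYP/def2-SVP and at B3LYP-D3(BJ)/def2-SVP.

How often such an estimate holds was counted on some computed cases of the class; for further cases it may hold less often.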